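In `C[C:4](=[O:7])[CH:1]=[C:10]=[O:2]` the ketene carbon C10 carries its oxygen O2 on one side and C1 on the other. C1 is joined to the acetyl carbon C4, which bears a methyl group and the oxygen O7. In `[CH:9]#[C:6]SC` a methylthio group sits on C6, and C9 is the end of the triple bond that bears a hydrogen.

Which bonds must appear? O7-C6 forms and C10-C9 forms, so a ring closes, and the product `CSc1cc(=O)cc(C)o1` has a six-membered ring with one ring oxygen.

How easy should this be? The forecaster reasoned that C10 is the electrophilic centre of the ketene. It reasoned that sulfur pushes lone-pair density through the triple bond, so that C9 would be the nucleophilic end and C6 the positive end that pairs with O7. With both pairs matched, the climb was expected to be easy, though the forecaster thought that a rigid triple bond would cost somewhat above what very polar alkenes need.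

What of the energy released? The forecaster argued that two energy-rich pi systems would be traded for two sigma bonds. It reasoned that the cumulated ketene would be consumed and that the ring product should be stabilized by delocalization.

An energy needs its convention: the level is ωB97M-V/def2-TZVP//B3LYP-D3(BJ)/def2-SVP in the gas phase and the energies are given in electronic energy, unless something else is named; a barrier is counted from the separated molecules. For the saddle point the calculation finds a barrier of 13.7 kcal/mol in electronic energy above the separated molecules at ωB97M-V/def2-TZVP//B3LYP-D3(BJ)/def2-SVP in the gas phase. On this height, the blind forecast of 12.0 kcal/mol for the barrier in electronic energy above the separated molecules at ωB97M-V/def2-TZVP//B3LYP-D3(BJ)/def2-SVP in the gas phase was 1.7 kcal/mol too low, which counts as a hit. The blind forecast of -65.0 kcal/mol for the reaction energy in electronic energy between the separate, relaxed molecules of the two sides at ωB97M-V/def2-TZVP//B3LYP-D3(BJ)/def2-SVP in the gas phase was 8.2 kcal/mol too low.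

What do the vibrations do to the number? With the zero-point term, going from electronic energy to electronic energy with zero-point energy at B3LYP-D3(BJ)/def2-SVP in the gas phase moves the barrier, counted from the separated molecules, by 0.9 kcal/mol, which counts as about the same. One kind further, going from electronic energy to enthalpy at B3LYP-D3(BJ)/def2-SVP in the gas phase moves the barrier, counted from the separated molecules, by 0.5 kcal/mol, which counts as about the same.

The free energy of activation is the free energy of the saddle point minus that of the starting molecules, with thermal and entropic terms included at a chosen temperature and standard state.

How high is it here? In the harmonic treatment the step has a barrier of 26.3 kcal/mol in free energy (harmonic, 1 atm) above the separated molecules at ωB97M-V/def2-TZVP//B3LYP-D3(BJ)/def2-SVP in the gas phase. Changing the standard state alone leaves a barrier of 24.4 kcal/mol in free energy (harmonic, 1 M) above the separated molecules at ωB97M-V/def2-TZVP//B3LYP-D3(BJ)/def2-SVP in the gas phase. When the low modes are handled after Grimme, the same saddle point stands at a barrier of 27.4 kcal/mol in free energy (low modes after Grimme, 1 atm) above the separated molecules at ωB97M-V/def2-TZVP//B3LYP-D3(BJ)/def2-SVP in the gas phase.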